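Which bonds change in `FC(F)(F)OC/[C:8](=[O+:9]/[O-:4])[CH2:1]OC(F)(F)F>>FC(F)(F)OC/[C:8]([O:9][OH:4])=[CH:1]/OC(F)(F)F`, what does the transition state look like, and how high is the barrier?

H1-O4 has to form and H1-C1 has to break. As drawn, from left to right, this step is a 1,4-shift of a hydrogen from the syn alkyl group of a carbonyl oxide to its end oxygen. In the reactant, C8 carries a double bond to the formally positive O9, and O9 is bonded to the formally negative O4. C1 is attached to C8 and bears H1 and a trifluoromethoxy group. The other group on C8 is a methylene carrying a second trifluoromethoxy group. In the product, the former H1 is bonded to O4, C1-C8 rises to a double bond and C8-O9 drops to a single bond. C1 and O4 are linked through C8 and O9, so the hydrogen moves between the two ends of a chain of four atoms.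

The calculation starts from an H1-C1 distance of 1.10 Å at the reactant end of the path and ends with an H1-O4 distance of 0.98 Å at the product end of the path. Where does H1 stand at the saddle point? The optimised structure has 1.30 Å for H1-O4 and 1.40 Å for H1-C1 at the transition state, and it has a single imaginary frequency of 1665i cm-1.

Bond orders are Wiberg bond orders in the IAO basis and charges are IAO charges, at B3LYP-D3(BJ)/def2-SVP. How far has each bond come? The transition state carries a bond order of 0.43 for H1-O4 at the transition state and a bond order of 0.45 for H1-C1. H1-O4 has made 50% of its change in bond order, and H1-C1 has made 50% of its change in bond order. Which of the two is further along? At the transition state, H1-C1 and H1-O4 are about equally far along.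

What of the bonds around C8? Here the structure holds a bond order of 1.26 for C1-C8 at the transition state and a bond order of 1.37 for C8-O9.

Where does charge shift as H1 moves between its two partners? O4 carries -0.39 e on O4 at the reactant end of the path, then -0.33 e on O4 at the transition state. C1 carries -0.09 e on C1 at the reactant end of the path, then -0.17 e on C1 at the transition state.

Where on the path does this structure lie, and how many stages does the path have? The saddle point is central, and the path has a single stage.

How high is the step, and where does it end? Unless something else is named, an energy here is a free energy (low modes after Grimme, 1 M) at PBE0-D3(BJ)/def2-TZVP on geometries from B3LYP-D3(BJ)/def2-SVP in the gas phase, and a barrier is counted from the minimum at the reactant end of the path. The calculation gives a barrier in free energy (low modes after Grimme, 1 M) above the minimum at the reactant end of the path at PBE0-D3(BJ)/def2-TZVP//B3LYP-D3(BJ)/def2-SVP in the gas phase that comes to 18.8 kcal/mol. The step ends with a reaction energy in free energy (low modes after Grimme, 1 M) between the minima at the two ends of the path at PBE0-D3(BJ)/def2-TZVP//B3LYP-D3(BJ)/def2-SVP in the gas phase that comes to -22.6 kcal/mol.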